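Question: how does the ring of `Nc1c[n:4][cH:2][n:7][n:8]1` open to `C#[N+]C=C(N)N=[N-]`, where along the path does the transition state lie, and how high is the barrier?

Start with the structures as drawn. The reactant is a ring of six atoms, three of them nitrogen. C2 carries one hydrogen and sits between two ring nitrogens, N4 and N7. N7 is bonded on its other side to N8, and N8 is bonded to the ring carbon that bears the amino group. With labels the step is `Nc1c[n:4][cH:2][n:7][n:8]1>>NC(=C[N+:4]#[CH:2])[N:8]=[N-:7]`. Only one bond is cut: C2-N7 breaks. No bond is made between atoms that were unconnected, so the product is an open chain. In the drawing of that chain N4 carries a formal positive charge and is triply bonded to C2, while N7 is the terminal atom with a formal negative charge, doubly bonded to N8.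

The forecaster reasoned that the ring would have to give up its cyclic delocalisation. It reasoned that a sigma bond would be cut with no new sigma bond in return, and that separated charges would be poorly stabilised in the gas phase. The forecaster concluded that the step would be strongly uphill, so the saddle point should look like the open chain. With a single bond cleaving, the forecaster expected the electrons to slide along the chain in one continuous motion, with no hidden plateau. The barrier was expected to reflect all of these costs.

Now follow the path from the ring toward the chain. Two conventions come first: energies are given in electronic energy at B3LYP-D3(BJ)/def2-SVP in the gas phase, unless something else is named, and a barrier is counted from the minimum at the reactant end of the path, and the bond orders are of Wiberg's kind, in the IAO basis. The thing to watch is the gap between C2 and N7. Near the middle of the opening, at 51% of the stretch of the path in which the bonds change the energy at B3LYP-D3(BJ)/def2-SVP is 69.5 kcal/mol, with C2-N7 at 2.07 Å (bond order 0.58). What remains to look at is the product end, where the two atoms stand furthest apart: at 98% of that stretch the energy is 77.4 kcal/mol, with C2-N7 at 2.78 Å (bond order 0.13).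

Where does the saddle point sit between these points? At this level of theory the transition state lies at 87% of the stretch of the path in which the bonds change. On its position, the blind forecast that the transition state would be late holds: this is a late transition state. On the course of the path, the forecast that the path would run in one stage holds: the path runs in one stage.

How high is the climb? The calculation gives a 77.7 kcal/mol barrier in electronic energy above the minimum at the reactant end of the path at B3LYP-D3(BJ)/def2-SVP in the gas phase, and on the same geometries an 83.7 kcal/mol barrier in electronic energy above the minimum at the reactant end of the path at ωB97M-V/def2-TZVP//B3LYP-D3(BJ)/def2-SVP in the gas phase. As for the height, the blind forecast of 58.0 kcal/mol for the barrier in electronic energy above the minimum at the reactant end of the path at B3LYP-D3(BJ)/def2-SVP in the gas phase came out 19.7 kcal/mol too low.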